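`C/[C:1](N)=[N:6]\[CH:7]1C[CH:2]1C`

The bonds that have to be made and broken link C7, C1, C2 and N6 in this reaction: `C/[C:1](N)=[N:6]\[CH:7]1C[CH:2]1C>>C[C:1]1(N)[N:6]2[CH:7]1C[CH:2]2C`. The steps of one class all share one pattern of changing bonds between the same elements; in this step a carbon-carbon bond forms, a carbon-nitrogen bond forms, a carbon-carbon bond breaks and a carbon-nitrogen double bond becomes a single bond; the members are steps that start from one molecule, taken from a public data set and computed anew. Membership goes by the changing bonds and by which of them share an atom, not by what else the molecule bears; the largest member has 10 non-hydrogen atoms.

What is the starting molecule? It is an amidine. C1 carries a methyl group and an amino group and is double-bonded to N6. N6 carries a cyclopropane ring through C7. That ring consists of C7, C2 and a methylene carbon, and C2 bears a methyl group.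

Which atoms change partners? C7-C2 breaks, which opens the cyclopropane ring. C7 takes C1 as a partner through the new bond C7-C1, and C2 takes N6 through the new bond C2-N6. C1-N6 drops to a single bond. At the saddle point the reacting atoms C1, N6, C2 and C7 form a ring of four atoms.

What is new in the product? It is a bicyclic amine whose two rings share N6 and C7: a three-membered ring of C1, N6 and C7, and a four-membered ring of N6, C7, the methylene carbon and C2. C1 now bears the methyl group, the amino group, N6 and C7, and N6 bears three ring bonds.

The geometries come from B3LYP-D3(BJ)/def2-SVP; the barriers, electronic energies in the gas phase, count from the minimum at the reactant end of the path.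

82.3 kcal/mol at M06-2X/def2-TZVP, 82.1 kcal/mol at ωB97M-V/def2-TZVP: this step's barrier moves by -0.2 kcal/mol between the two. Eight of ten of the 101 steps of its class computed alike show a move between -1.2 kcal/mol and +2.2 kcal/mol, with a median of +0.7 kcal/mol: this step lies inside that span. The class moves by +0.7 kcal/mol in the median, by less than its allowance; on a single step the median may help or not; for a next step computed alike expect the barrier at ωB97M-V/def2-TZVP within 1.9 kcal/mol of its barrier at M06-2X/def2-TZVP plus the class's median: eight of ten or more of the counted steps lay inside. This step's own two misses: 0.2 kcal/mol with nothing added, 0.9 kcal/mol with the median added (83.0 kcal/mol against 82.1 kcal/mol); the second is within the allowance; on this step the median added makes the miss larger, not smaller. This step is itself among the 101 steps counted.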